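Consider the rearrangement `CO[C@@H:4]([O:7][CH:8]=[CH2:1])[CH:3]=[CH2:6]>>CO/[CH:4]=[CH:3]/[CH2:6][CH2:1][CH:8]=[O:7]`. How high is the barrier of this step, and where on the way between reactant and product does its transition state lie? The convention for the answer is this: unless something else is named, an energy here is an electronic energy at M06-2X/def2-TZVP on geometries from B3LYP-D3(BJ)/def2-SVP in the gas phase, and a barrier is counted from the reactant at its lowest located minimum.

The reactant `[CH2:1]=[CH:8][O:7][C@@H:4]([CH:3]=[CH2:6])OC` holds two terminal alkene groups, joined through the ether oxygen O7 and the carbon C4 that also bears the methoxy group. The six atoms C1, C8, O7, C4, C3 and C6 make up one chain. In the product `CO/[CH:4]=[CH:3]/[CH2:6][CH2:1][CH:8]=[O:7]` the methylene ends C1 and C6 are joined, and O7 is the oxygen of an aldehyde. So C1-C6 forms and O7-C4 breaks. C8-O7 rises to a double bond, as does C4-C3. C1-C8 drops to a single bond, as does C3-C6. The reacting atoms form a ring of six at the transition state, and its shape is a chair.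

Three questions remain. Does everything happen in one event? Which of the two sigma bonds has changed further at the saddle point? How much does the climb cost?

On the course of the reaction, the path has a single stage, and the saddle point has a single imaginary frequency of 325i cm-1. Its geometry shows C1-C6 at 2.48 Å and O7-C4 at 2.01 Å at the transition state. For the electronic measures, the bond orders are of Wiberg's kind, in the IAO basis and the charges are IAO charges, at B3LYP-D3(BJ)/def2-SVP. By these measures O7-C4 has covered 62% of the way to its product bond order at the transition state, while C1-C6 has covered 25% of the way to its product bond order. In sequence, along the path O7-C4 changes before C1-C6. As for the position of the saddle point, the two forming and breaking bonds have made 44% of their change in bond order on average at the transition state, and the saddle point is central. For the climb itself this level of theory gives a 31.1 kcal/mol barrier in electronic energy above the reactant at its lowest located minimum at M06-2X/def2-TZVP//B3LYP-D3(BJ)/def2-SVP in the gas phase.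

In short: a barrier of 31.1 kcal/mol at M06-2X/def2-TZVP//B3LYP-D3(BJ)/def2-SVP; a central transition state.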